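The first thought on seeing `O=c1o[c:6](C(F)(F)F)[cH:3][cH:2][cH:7]1.OC[C:9]#[CH:8]>>O=C1O[C@@:6]2(C(F)(F)F)[CH:3]=[CH:2][C@@H:7]1[CH:8]=[C:9]2CO` would be a diene of four carbons meeting an alkyne of two, with C6 and C7 as the ends of the diene. As drawn, from left to right, this step is a Diels-Alder reaction of a 2-pyrone with an alkyne. Partner A is `O=c1[cH:7][cH:2][cH:3][c:6](C(F)(F)F)o1`, which bears C2, C3, C6 and C7, and partner B is `[CH:8]#[C:9]CO`, which bears C8 and C9.

Reading the drawing, C6 carries the trifluoromethyl group and sits next to the ring oxygen. C7 sits next to the carbonyl carbon of the ester group. C8 is the terminal alkyne carbon, and C9 carries the hydroxymethyl group. Two bonds must form, C7-C8 and C6-C9. In the product, C2-C3 and C8-C9 are drawn as double bonds, and C6 and C7 stay linked through the ester group.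

The forecaster reasoned that the trifluoromethyl group and the ester carbonyl would make the pyrone electron-poor. It reasoned that the pyrone would supply the low-lying empty orbital and that the alkyne would supply the filled one. The forecaster judged that neither partner was strongly polarized. It thought that the ring would have to give up part of its delocalization. The forecaster also thought alkynes sluggish partners, since the new bonds would have to grow from a linear carbon framework with poor overlap at the start. All of these costs would land in the barrier, counted from the complex of the two molecules.

The forecaster expected the two new bonds to be unequal. It judged C6-C9 the harder contact to make, with the trifluoromethyl group on C6 and the hydroxymethyl group on C9, and it expected this bond to be the longer one. The forecaster reasoned that C7-C8 would join two more open carbons, and it mistook C7 for the more electrophilic end of the diene, which in such a pyrone is C6, the end far from the carbonyl. On the forecaster's reasoning, that bond should be the shorter one. The forecaster pictured the transition state about midway between reactant and product.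

Now the structure from the calculation. The path has a single stage, and the saddle point carries a single imaginary frequency of 469i cm-1. The optimised structure has C7-C8 measuring 2.17 Å at the transition state. The forecast of 2.15 Å for C7-C8 was 0.02 Å too short, which counts as a hit. The other new bond comes in with C6-C9 measuring 2.33 Å. The forecast of 2.45 Å for C6-C9 was 0.12 Å too long, which counts as a hit. C6-C9 at the transition state, 2.33 Å, is longer than C7-C8, 2.17 Å. The finished bonds show C7-C8 measuring 1.52 Å at the product end of the path and C6-C9 measuring 1.54 Å. The motion across the saddle point is the next thing to read. Of the stretching of the two forming bonds in the imaginary mode, C7-C8 makes up 57%.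

A second yardstick comes next. By bond order is meant the Wiberg bond order in the IAO basis, by charge the IAO charge, at B3LYP-D3(BJ)/def2-SVP. The two new bonds show a bond order of 0.35 for C7-C8 at the transition state and a bond order of 0.30 for C6-C9. Around the ring, the computed structure has a bond order of 1.44 for C2-C3, a bond order of 1.39 for C7-C2 and a bond order of 1.38 for C3-C6. The alkyne carries a bond order of 2.44 for C8-C9. C7-C8 has made 36% of its change in bond order, and C6-C9 has made 31% of its change in bond order. On average the two forming bonds stand at 33% of their change in bond order. The blind forecast that the transition state would be central does not hold: this is an early transition state.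

That leaves the energy. The level is ωB97M-V/def2-TZVP//B3LYP-D3(BJ)/def2-SVP in the gas phase and the energies are given in electronic energy with zero-point energy, unless something else is named; a barrier is counted from the complex of the two partners. The cost of bending each molecule into shape comes up here. The electronic distortion energy of partner A at B3LYP-D3(BJ)/def2-SVP in the gas phase, 19.9 kcal/mol, is larger than that of partner B, 14.1 kcal/mol. The 19.9 kcal/mol of electronic energy to distort partner A, the 14.1 kcal/mol of electronic energy to distort partner B and the electronic interaction energy of -16.8 kcal/mol between them add up to the barrier of 17.2 kcal/mol in electronic energy above the separated molecules at B3LYP-D3(BJ)/def2-SVP in the gas phase. Over the whole step, the calculation reports a reaction energy in electronic energy with zero-point energy between the minima at the two ends of the path at ωB97M-V/def2-TZVP//B3LYP-D3(BJ)/def2-SVP in the gas phase that comes to -32.1 kcal/mol. The main figure for a chemist planning this step is a 29.4 kcal/mol barrier in electronic energy with zero-point energy above the complex of the two partners at ωB97M-V/def2-TZVP//B3LYP-D3(BJ)/def2-SVP in the gas phase. The blind forecast of 28.0 kcal/mol for the barrier in electronic energy with zero-point energy above the complex of the two partners at ωB97M-V/def2-TZVP//B3LYP-D3(BJ)/def2-SVP in the gas phase was 1.4 kcal/mol too low, which counts as a hit.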